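`CC(=O)[N-:1][N+:4](C)=[CH2:8].C[C:6]#[CH:7]>>CC(=O)[N:1]1[N:4](C)[CH2:8][C:6](C)=[CH:7]1`

`CC(=O)[N-:1][N+:4](C)=[CH2:8].OC[C:6]#[CH:7]>>CC(=O)[N:1]1[N:4](C)[CH2:8][C:6](CO)=[CH:7]1`

As drawn, from left to right, either reaction is a 1,3-dipolar cycloaddition of an azomethine imine to an alkyne.

The methyl member and the hydroxymethyl member start from the same azomethine imine. Its chain runs from N1, which carries an acetyl group and the formal negative charge, to N4, which carries a methyl group and the formal positive charge, and on to the methylene carbon C8, double-bonded to N4. The partner in each is a terminal alkyne: C7 is the end carbon with its hydrogen, and C6 is the inner carbon, joined to C7 by the triple bond. In both members two bonds form: C8-C6 and N1-C7. No bond breaks. C8-N4 drops to a single bond, and C6-C7 drops to a double bond. The one group that is changed is the substituent on C6: a methyl group in the methyl member, a hydroxymethyl group in the hydroxymethyl member. C6 gains a bond in the reaction, and the changed group sits directly on it. Each product is a neutral five-membered ring with two neighbouring nitrogens and one carbon-carbon double bond. The acetyl group stays on N1 and the methyl group on N4.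

The two barriers have the same kind of zero: the separated molecules; gaps of 1.0 kcal/mol or less are left uncalled; each structure is the one optimised in the gas phase, with the solvent model added by a single-point calculation; the kind of energy and the level stay the same throughout: electronic energy, at B3LYP-D3(BJ)/def2-SVP. In the gas phase the calculation gives 8.7 kcal/mol for the methyl member and 7.0 kcal/mol for the hydroxymethyl member, a gap of 1.7 kcal/mol with the hydroxymethyl member as the lower. The methyl member comes to a barrier of 11.0 kcal/mol in a conductor-like polarizable continuum model of acetonitrile, the hydroxymethyl member to one of 9.2 kcal/mol, a gap of 1.8 kcal/mol with the hydroxymethyl member as the lower. Set against the gas phase, the conductor-like model of acetonitrile moves the methyl member's barrier by +2.3 kcal/mol and the hydroxymethyl member's by +2.2 kcal/mol; the gap, the hydroxymethyl member's barrier less the methyl member's, goes from -1.7 kcal/mol to -1.8 kcal/mol: a move of 0.1 kcal/mol. Across 57 counted pairs of 70 reactions in this class, a barrier's move has a median size of 2.3 kcal/mol, a gap's move one of 0.5 kcal/mol, and eight of ten gaps move by no more than 0.9 kcal/mol; among the 42 pairs with a called gap in the gas phase the order is the same in the conductor-like model of acetonitrile for 36, the other way round for none and too close to call for 6; this pair is one of those counted. Turning to a further pair of the class, what the gap is in the gas phase serves as the estimate in the conductor-like model of acetonitrile, and eight of ten stay within 0.9 kcal/mol of that; a single barrier is another matter: its median move, 2.3 kcal/mol, is at least twice the gap's, 0.5 kcal/mol; the 0.9 kcal/mol comes from the spread of the gaps' moves and says nothing of the error of the continuum model. Worked on this pair: a move of 0.1 kcal/mol, within the allowance of 0.9 kcal/mol; the pair's order holds: the hydroxymethyl member has the lower barrier in the gas phase and in the conductor-like model of acetonitrile.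

How often such an estimate holds was counted on some computed cases of the class; for further cases it may hold less often.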